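`[N-:2]=[N+:8]=[O:7].C/[CH:6]=[CH:4]/CC#N>>C[C@@H:6]1[O:7][N:8]=[N:2][C@H:4]1CC#N`

`[N-:2]=[N+:8]=[O:7].C/[CH:6]=[CH:4]/C1CCC1>>C[C@@H:6]1[O:7][N:8]=[N:2][C@H:4]1C1CCC1`

As drawn, from left to right, either reaction is a 1,3-dipolar cycloaddition of nitrous oxide to an alkene.

One group on C4 is all that separates the two alkenes: the cyanomethyl member has a methylene carrying a cyano group there, and the cyclobutyl member has a saturated four-carbon ring, joined to C4 through one of its ring carbons. Everything else is drawn alike. C6 carries a methyl group and a hydrogen, C4 carries the varied group and a hydrogen, and the two substituents are drawn trans across the C6-C4 double bond. The partner in both reactions is nitrous oxide, a three-atom molecule drawn with N2 at one end, N8 in the middle and O7 at the other end; N2 has a formal negative charge and N8 a formal positive one.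

In both reactions two bonds form, O7-C6 and N2-C4. C6-C4 drops to a single bond, and so does O7-N8. The varied group stands directly on C4, a carbon of the new N2-C4 bond, and its own bonds are drawn unchanged. Each product is a neutral five-membered ring of C6, O7, N8, N2 and C4, with a double bond between N2 and N8, the methyl group on C6, and the cyanomethyl or cyclobutyl group on C4.

Both kinds of energy are computed on one set of geometries, optimised at B3LYP-D3(BJ)/def2-SVP, with the harmonic frequencies from there; the numbers compared are barriers at B3LYP-D3(BJ)/def2-SVP in the gas phase; for either member a barrier is the height above the separated molecules; which barrier is the lower is said only for gaps over 1.0 kcal/mol; for the free energies every molecule counts as an ideal gas at 1 atm and 298.15 K; at the saddle point the two molecules move as one: of two molecules' translation and rotation only one molecule's is left, and the free energy counts that loss where the electronic energy does not.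

For the cyanomethyl member the barrier in electronic energy is 23.8 kcal/mol, for the cyclobutyl member it is 22.5 kcal/mol, a gap of 1.3 kcal/mol with the cyclobutyl member as the lower.

The barriers in free energy are 35.6 kcal/mol for the cyanomethyl member and 34.5 kcal/mol for the cyclobutyl member; the cyclobutyl member's is the lower by 1.1 kcal/mol.

Going from electronic energy to free energy, the barrier of the cyanomethyl member moves by +11.8 kcal/mol, that of the cyclobutyl member by +12.0 kcal/mol; the gap, the cyclobutyl member's barrier less the cyanomethyl member's, goes from -1.3 kcal/mol to -1.1 kcal/mol: a move of 0.2 kcal/mol.

For the 214 pairs counted in this class, which 201 reactions make up, by size, the median move is 12.1 kcal/mol for a barrier and 0.3 kcal/mol for a gap, and eight gaps of ten move by 0.7 kcal/mol or less; counted over the 120 pairs whose gap is called in electronic energy: the same order in free energy in 103, the other order in none, too close to call in 17; this pair is one of those counted.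

Should a further pair of this class come up, the gap in free energy is usually found within 0.7 kcal/mol of the gap in electronic energy; a barrier by itself moves by 12.1 kcal/mol in the median, at least twice as far as a gap (0.3 kcal/mol); how true the harmonic treatment is lies outside these numbers.

Worked on this pair: a move of 0.2 kcal/mol, within the allowance of 0.7 kcal/mol; and the order stands: the lower barrier is the cyclobutyl member's in electronic energy and in free energy.

How often such an estimate holds was counted on some computed cases of the class; for further cases it may hold less often.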